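What happens to the atoms in this step, and how high is its barrier?

Let us begin with the groups at the reacting atoms, all of them in the drawing: `[BH3-:4][NH3+:5].C1CC([N:1]=[CH2:6])C1>>[BH2:4][NH2:5].C1CC([NH:1][CH3:6])C1`.

As drawn, from left to right, this step is a transfer of two hydrogens from an amine borane to an imine.

In the amine borane, B4 carries a formal negative charge and N5 a formal positive one. The two are bonded to each other and each bears three hydrogens, H4 on B4 and H5 on N5. In the imine, N1 is double-bonded to C6, a methylene end, and N1 also bears a cyclobutyl group, a four-membered carbon ring joined through a ring carbon. Two bonds break, H5-N5 and B4-H4. Two bonds form, H5-N1 and H4-C6. C6-N1 drops to a single bond. New in the products is a secondary amine, with N1 bearing the former H5 and C6 now a methyl group that holds the former H4, beside a boron-nitrogen molecule free of formal charges, in which B4 and N5 each bear two hydrogens.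

In this class two molecules meet at the saddle point; its barriers here are measured from the separated molecules, at B3LYP-D3(BJ)/def2-SVP, on that level's own geometries and harmonic frequencies, each gas ideal at 1 atm, 298.15 K. Three terms lead from the electronic barrier to the free energy of activation: zero-point energy, thermal enthalpy, and minus the temperature times the entropy, each as a change. For this step the calculation gives 4.6 kcal/mol in electronic energy and 14.0 kcal/mol in free energy: its correction is +9.4 kcal/mol. Taken alone the entropy term amounts to +11.8 kcal/mol; joining two freely moving molecules into one unit at the saddle point trades translation and rotation for vibration. 84 of this class's steps give a median correction of +10.3 kcal/mol; their middle four fifths span +9.1 kcal/mol to +11.7 kcal/mol; the step told here lies inside that range. An estimate for a further step of the class: its electronic barrier and 10.3 kcal/mol on top, give or take 1.4 kcal/mol; at least four counted steps in five bear that out. Here: 14.9 kcal/mol by the sum, 14.0 kcal/mol by the calculation: 0.9 kcal/mol apart, inside the margin. B3LYP-D3(BJ)/def2-SVP puts this step's electronic barrier too low: on the same geometries ωB97M-V/def2-TZVP gives 12.6 kcal/mol.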